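What has to happen for these two molecules to join into one ring, and what does it cost?

Let us start with the drawing: `COC(=O)C[N+:2](=[CH2:1])[O-:7].C[CH:4]=[CH2:5]>>COC(=O)C[N:2]1[CH2:1][C@@H:4](C)[CH2:5][O:7]1`. Partner A is `[CH2:1]=[N+:2]([O-:7])CC(=O)OC`, which bears C1, N2 and O7, and partner B is `[CH2:5]=[CH:4]C`, which bears C4 and C5. A methylene carrying the ester group sits on N2, and N2 bears the formal positive charge. O7 bears the formal negative charge, and C1 is a plain methylene end. In partner B, C4 carries the methyl group and C5 is the terminal methylene.

As drawn, from left to right, this step is a 1,3-dipolar cycloaddition of a nitrone to an alkene.

Two bonds form, C1-C4 and O7-C5. C1-N2 drops to a single bond, and C4-C5 drops to a single bond. The product is a ring of five atoms: N2, C1, C4, C5 and O7 in turn.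

Before any calculation, what might one reason from these structures? The forecaster reasoned that the ester group would make partner A a somewhat better acceptor. It judged that partner B would give electrons to partner A. The forecaster inferred the height of the barrier from that match. The forecaster expected C1-C4 to be further along than O7-C5 at the transition state. It reasoned that O7 would be the weakly interacting end and that its bond would form later. The forecaster expected the methyl group on C4 to add some resistance, but the orbital match should still push C1-C4 ahead. It expected O7-C5 to be the longer of the two distances.

Now to the saddle point, which is endo, with the reacting atoms in a ring of five atoms. The optimised structure has lengths of 2.14 Å for C1-C4 and 2.17 Å for O7-C5 at the transition state. The forecast of 2.20 Å for C1-C4 turned out 0.06 Å too long, which counts as a hit. The forecast of 2.40 Å for O7-C5 turned out 0.23 Å too long. Once the ring is closed, the calculation has C1-C4 measuring 1.56 Å at the product end of the path and O7-C5 measuring 1.43 Å.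

How far has each bond come? Bond orders are Wiberg bond orders in the IAO basis and charges are IAO charges, at B3LYP-D3(BJ)/def2-SVP. C1-C4 has covered 41% of the way to its product bond order at the transition state, and O7-C5 has covered 35% of the way to its product bond order. The blind forecast that C1-C4 would be further along than O7-C5 at the transition state has the numbers leaning in its favour: they put C1-C4 ahead, though not by enough on every measure for a firm call. For the remaining ring bonds, the same structure has a C1-N2 bond order of 1.35 at the transition state, a C4-C5 bond order of 1.53 and an N2-O7 bond order of 1.21. The two forming bonds have made 38% of their change in bond order on average, and the saddle point is early. Along the way, the path has a single stage.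

That leaves the cost. The level is PBE0-D3(BJ)/def2-TZVP//B3LYP-D3(BJ)/def2-SVP in the gas phase, the energies are given in electronic energy and a barrier is counted from the separated molecules, unless something else is named. The climb comes out as a barrier that comes to 11.1 kcal/mol in electronic energy above the separated molecules at PBE0-D3(BJ)/def2-TZVP//B3LYP-D3(BJ)/def2-SVP in the gas phase. The blind forecast of 12.0 kcal/mol for the barrier in electronic energy above the separated molecules at PBE0-D3(BJ)/def2-TZVP//B3LYP-D3(BJ)/def2-SVP in the gas phase turned out 0.9 kcal/mol too high, which counts as a hit.

What does it take to bend each partner into shape? The electronic distortion energy of partner A at B3LYP-D3(BJ)/def2-SVP in the gas phase, 15.5 kcal/mol, is larger than that of partner B, 8.2 kcal/mol. Against that bending stands an electronic interaction energy of -15.3 kcal/mol between the two distorted partners at the transition state at B3LYP-D3(BJ)/def2-SVP in the gas phase.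

And where does the step end? Partner A and partner B finish as the ring, with a reaction energy that comes to -34.8 kcal/mol in electronic energy between the separate, relaxed molecules of the two sides at PBE0-D3(BJ)/def2-TZVP//B3LYP-D3(BJ)/def2-SVP in the gas phase.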